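`CC(C)C[C:4]([C:7](C)=[O:2])=[C:1]=[O:10].CO[C:5]#[CH:9]`

Which bonds have to be made and broken, with O2-C5 and C1-C9 as the two new ones to look for? Take the labels from the reaction as drawn: `CC(C)C[C:4]([C:7](C)=[O:2])=[C:1]=[O:10].CO[C:5]#[CH:9]>>CO[c:5]1[o:2][c:7](C)[c:4](CC(C)C)[c:1](=[O:10])[cH:9]1`. As drawn, from left to right, this step is a [4+2] cycloaddition of an alpha-oxoketene with an alkyne to a 4H-pyran-4-one.

Start on the left. The molecule `C[C:7](=[O:2])[C:4](=[C:1]=[O:10])CC(C)C` has its centre at C4. What does C4 carry? An isobutyl group on a single bond, the acetyl carbon C7 on a single bond, and C1 on a double bond. C7 holds a methyl group and a double bond to O2, and C1 holds a double bond to O10, which gives you a cumulated chain of C4, C1 and O10. The partner, `[CH:9]#[C:5]OC`, is a terminal alkyne: C5 and C9 share a triple bond, C5 carries a methoxy group through its oxygen, and C9 carries one hydrogen.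

Now the changes. Two bonds form, and you can name both: O2-C5 joins the acetyl oxygen to the methoxy-bearing alkyne carbon, and C1-C9 joins the carbon between C4 and O10 to the alkyne carbon that holds the hydrogen. Does any bond break outright? As drawn, none does; what you see are changes of order. O2-C7 drops to a single bond. C4-C1 drops to a single bond. C7-C4 rises to a double bond. C5-C9 drops to a double bond. O10 stays on C1 as the oxygen of a carbonyl group, drawn double on both sides.

What is new in `CO[c:5]1[cH:9][c:1](=[O:10])[c:4](CC(C)C)[c:7](C)[o:2]1` is a six-membered ring: O2, C7, C4 and C1 supply four of its atoms, C5 and C9 the other two. On it C5 bears the methoxy group, C9 its hydrogen, C1 the carbonyl oxygen O10, C4 the isobutyl group and C7 the methyl group.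

Both barriers count from the separated molecules, at B3LYP-D3(BJ)/def2-SVP, with geometries and harmonic frequencies of that level, as ideal gases at 298.15 K and 1 atm each; in this class two molecules meet at the saddle point. The Gibbs free energy of activation is the electronic barrier plus the changes in zero-point energy and thermal enthalpy, plus the entropy term, which is minus the temperature times the change in entropy. 7.2 kcal/mol in electronic energy, 21.7 kcal/mol in free energy: a correction of +14.5 kcal/mol. Two molecules become one unit at the saddle point, so free motion turns into vibration: the entropy term alone comes to +14.2 kcal/mol. 239 reactions of the class are counted: their median correction is +12.7 kcal/mol, and four of five run from +11.4 kcal/mol to +13.9 kcal/mol; here it lies over that range. What to try on a further reaction of the class: add 12.7 kcal/mol, allow a margin of 1.3 kcal/mol; at least four cases in five stayed inside that. 7.2 kcal/mol plus 12.7 kcal/mol makes 19.9 kcal/mol; computed: 21.7 kcal/mol; the gap, 1.8 kcal/mol, lies outside the margin.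

How often such an estimate holds was counted on some computed cases of the class; for further cases it may hold less often.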